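Where on its path does the saddle point of the step `CC(C)C[C@@H:5]1[CH:3]=[CH:6][CH2:7][S@:2](=O)[O:9]1>>CC(C)C/[CH:5]=[CH:3]/[CH:6]=[CH2:7].O=[S:2]=[O:9]` lie, and how does that place compare with other steps of its class?

The bonds to be broken are C7-S2 and C5-O9, and no bond forms between atoms that start out unbonded. The other changes are changes of order: C7-C6 rises to a double bond, C3-C5 rises to a double bond, O9-S2 rises to a double bond, and C6-C3 drops to a single bond.

The reactant is `CC(C)C[C@@H:5]1[CH:3]=[CH:6][CH2:7][S@:2](=O)[O:9]1`, and the products are the diene `CC(C)C/[CH:5]=[CH:3]/[CH:6]=[CH2:7]` and sulfur dioxide, `O=[S:2]=[O:9]`. The step drawn here, read from left to right, is a retro-hetero-Diels-Alder loss of sulfur dioxide from a sultine to a diene.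

Read round the reactant, the ring atoms run C5, C3, C6, C7, S2, O9 and back to C5, so the sultine is a six-membered ring. S2 is bonded to three atoms: C7, O9 and an unlabelled oxygen outside the ring, drawn with a double bond. That outer oxygen stays on S2 and ends up as the second oxygen of sulfur dioxide.

The groups on the reacting atoms are few. C5 carries one hydrogen and an isobutyl group, joined through the methylene of that group, with the branching carbon and its two methyl groups one atom further out. This is the one carbon substituent on the ring. C5 is also the ring carbon bonded to O9, and it stands next to C3. C3 and C6 carry one hydrogen each and are the two carbons of the ring double bond. C7 is a methylene group bonded to S2.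

As drawn, C5 and S2 are both stereocentres in the reactant, and the products contain no stereocentre. In the diene the chain runs C5, C3, C6, C7. C7 is its methylene end, and C5 is the end that carries the isobutyl group, drawn trans to C6 across the double bond from C3 to C5.

At the saddle point the reacting atoms form a ring of six atoms, and the calculation has this transition state as endo.

How far a bond has come means the share that it has made of its change in Wiberg bond order between the path's two ends; energies are electronic, at B3LYP-D3(BJ)/def2-SVP, in the gas phase, counted from the minimum at the reactant end of the path. The step has a barrier of 16.8 kcal/mol and a reaction energy of +6.3 kcal/mol. The saddle point has C7-S2 at 2.23 Å (bond order 0.44) and C5-O9 at 1.97 Å (bond order 0.40). 55%: so far, on the mean, the two breaking bonds have come at the saddle point; over 134 steps of the class, computed alike, the median is 55%, and the middle eight tenths run from 52% to 57%: this step lies inside that span. Cut in two at their median reaction energy, +6.8 kcal/mol, these steps part so: the less uphill half has its saddle points at a median of 54%, the other half at 56%: in this class the bonds have come less far at the saddle points of the less uphill steps; this step is of the less uphill half. Its class beside two others computed alike, in the order of their median reaction energies; each gives that median and the median of how far the bonds have come at the saddle points: a retro-Diels-Alder loss of dinitrogen from the bicyclic adduct of an azine and an alkene, 214 steps: -35.3 kcal/mol, 39%; a four-electron ring opening of a 2H-oxete, 224 steps: -27.5 kcal/mol, 48%; this step's class, 134 steps: +6.8 kcal/mol, 55%. Eight of ten or more of the steps of this step's class keep within 3 points of its median; allow for as much on a next step of the class; less far the less uphill that next step is.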